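`C[C:6]#[N+:1][N-:7][C:4](C(F)F)=[CH2:3]`

A: Here one bond has to be made and none broken: C6-C3 forms in `C[C:6]#[N+:1][N-:7][C:4](C(F)F)=[CH2:3]>>C[C:6]1=[N:1][N:7]=[C:4](C(F)F)[CH2:3]1`.

B: The drawing shows other changes too. Take the reactant, `C=C([N-][N+]#CC)C(F)F`, atom by atom.

A: C3 is a methylene end, double-bonded to C4, and C4 carries the difluoromethyl group. C4 is joined by a single bond to N7, which bears a formal negative charge. N7 is joined to N1, which bears a formal positive charge, and N1 shares a triple bond with C6. C6 carries the methyl group.

B: Now the other side, `CC1=NN=C(C(F)F)C1`.

A: The product holds a five-membered ring. C6, N1, N7, C4 and C3 make up that ring, and the formal charges are gone. C6-N1 drops to a double bond, N7-C4 rises to a double bond, and C4-C3 drops to a single bond. C3 keeps its two hydrogens and links C4 to C6.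

B: Give the step its name.

A: As drawn, from left to right, this step is a 1,5-electrocyclisation of an N-vinyl nitrile imine.

B: The energies and bond orders need their terms.

A: For the energies, barriers are counted from the minimum at the reactant end of the path; unless something else is named they are given in electronic energy, in the gas phase, at B3LYP-D3(BJ)/def2-SVP. For the bonds, the bond orders are of Wiberg's kind, in the IAO basis and the charges are IAO charges.

B: How far apart are C6 and C3 on the climb?

A: In the calculation, at 25% of the stretch of the path in which the bonds change the electronic energy at B3LYP-D3(BJ)/def2-SVP in the gas phase is 18.4 kcal/mol above the minimum at the reactant end of the path, with C6-C3 at 2.47 Å (bond order 0.29).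

B: Where does the transition state lie?

A: The transition state lies at 30% of the stretch of the path in which the bonds change.

B: How far has the bond change come there?

A: Judged by how far the bond change has come at the transition state, 27% (under 40% early, over 60% late), the transition state is early; the per cent of the stretch says where it lies on the way, which is another measure.

B: How high is the barrier?

A: The calculation finds a barrier of 18.6 kcal/mol in electronic energy above the minimum at the reactant end of the path at B3LYP-D3(BJ)/def2-SVP in the gas phase. Beside it stands a barrier of 15.5 kcal/mol in electronic energy above the minimum at the reactant end of the path at ωB97M-V/def2-TZVP//B3LYP-D3(BJ)/def2-SVP in the gas phase. The path runs in one stage.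

B: Where does C6-C3 reach the middle of its change?

A: C6-C3 reaches half of its change at 48% of the stretch of the path in which the bonds change.

B: And what do C6 and C3 show further along?

A: Next on the path, at 76% of the stretch of the path in which the bonds change the electronic energy at B3LYP-D3(BJ)/def2-SVP in the gas phase is 5.1 kcal/mol below the minimum at the reactant end of the path, with C6-C3 at 1.91 Å (bond order 0.83). The point at 76% of that stretch is not the path's end: its energy stands 33.5 kcal/mol above the minimum at the product end of the path. The calculation gives a -38.6 kcal/mol reaction energy in electronic energy between the minima at the two ends of the path at B3LYP-D3(BJ)/def2-SVP in the gas phase. With the geometries unchanged, a better level, ωB97M-V/def2-TZVP, gives this step a reaction energy of -49.6 kcal/mol.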